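`C[C@H:5](C(F)(F)F)[CH2:4][O:1][CH:2]=[O:3]`

The ring in which the bonds change holds six atoms, H5, C5, C4, O1, C2 and O3, and it belongs to the reaction `C[C@H:5](C(F)(F)F)[CH2:4][O:1][CH:2]=[O:3]>>C[C:5](C(F)(F)F)=[CH2:4].[O:1]=[CH:2][OH:3]`. The step drawn here, read from left to right, is an ester pyrolysis (syn elimination of an acid from a carboxylic or carbonic ester). In the drawn reactant, C5 carries a methyl group, a trifluoromethyl group and H5, and it is bonded to C4, a methylene carbon. C4 bears O1, the oxygen of the ester group. O1 is bonded to C2, and C2 is doubly bonded to O3, the carbonyl oxygen. Reading across the arrow, H5 moves from carbon to oxygen: H5-C5 breaks and H5-O3 forms. C4-O1 breaks as well. C5-C4 rises to a double bond, O1-C2 rises to a double bond, and C2-O3 drops to a single bond. The two fragments that leave the ring are `C=C(C)C(F)(F)F` and `O=CO`.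

How high is the saddle point of this change? From which starting point is that height counted? How does the number move when the level of theory or the medium is changed? A number needs a convention: unless something else is named, an energy here is an electronic energy at ωB97M-V/def2-TZVP on geometries from B3LYP-D3(BJ)/def2-SVP in the gas phase, and a barrier is counted from the reactant at its lowest located minimum. On that footing, the calculation finds a barrier in electronic energy above the reactant at its lowest located minimum at ωB97M-V/def2-TZVP//B3LYP-D3(BJ)/def2-SVP in the gas phase that comes to 52.5 kcal/mol.

The left side of the reaction holds a single molecule, so the count involves no complex of two partners. A second starting point exists all the same, the minimum at the end of this particular path. The same saddle point also carries a barrier in electronic energy above the minimum at the reactant end of the path at ωB97M-V/def2-TZVP//B3LYP-D3(BJ)/def2-SVP in the gas phase that comes to 52.3 kcal/mol.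

Next comes the level of theory, with the geometries held as they are. On the geometries optimised at B3LYP-D3(BJ)/def2-SVP, the saddle point's and those of the minima on both sides, the barrier in electronic energy above the reactant at its lowest located minimum in the gas phase comes to 48.5 kcal/mol at B3LYP-D3(BJ)/def2-SVP, 52.1 kcal/mol at ωB97X-D/6-311+G(d,p), 52.7 kcal/mol at ωB97X-D/def2-SVP and 52.5 kcal/mol at ωB97M-V/def2-TZVP. Each single-point level can be set against the level of the geometry itself. For the triple-split basis with diffuse functions, going from B3LYP-D3(BJ)/def2-SVP to ωB97X-D/6-311+G(d,p)//B3LYP-D3(BJ)/def2-SVP, in electronic energy in the gas phase, raises the barrier, counted from the reactant at its lowest located minimum, by 3.6 kcal/mol. For the same functional family on the split-valence basis, going from B3LYP-D3(BJ)/def2-SVP to ωB97X-D/def2-SVP//B3LYP-D3(BJ)/def2-SVP, in electronic energy in the gas phase, raises the barrier, counted from the reactant at its lowest located minimum, by 4.2 kcal/mol.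

Last come the continuum media, two models for each of two solvents. For the first solvent, going from the gas phase to a conductor-like polarizable continuum model of acetonitrile at B3LYP-D3(BJ)/def2-SVP, in electronic energy, moves the barrier, counted from the reactant at its lowest located minimum, by 0.2 kcal/mol, which counts as about the same, and going from the gas phase to the SMD (solvation model based on density) continuum model of acetonitrile at B3LYP-D3(BJ)/def2-SVP, in electronic energy, moves the barrier, counted from the reactant at its lowest located minimum, by 0.0 kcal/mol, which counts as about the same. For the second solvent, going from the gas phase to a conductor-like polarizable continuum model of toluene at B3LYP-D3(BJ)/def2-SVP, in electronic energy, moves the barrier, counted from the reactant at its lowest located minimum, by 0.1 kcal/mol, which counts as about the same, and going from the gas phase to the SMD (solvation model based on density) continuum model of toluene at B3LYP-D3(BJ)/def2-SVP, in electronic energy, moves the barrier, counted from the reactant at its lowest located minimum, by 0.1 kcal/mol, which counts as about the same.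

Where does the step lead? The path has a reaction energy of 12.5 kcal/mol in electronic energy between the minima at the two ends of the path at B3LYP-D3(BJ)/def2-SVP in the gas phase. The step has a reaction energy of 12.3 kcal/mol in electronic energy between the minima at the two ends of the path at ωB97M-V/def2-TZVP//B3LYP-D3(BJ)/def2-SVP in the gas phase.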